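Note to self: start with what sits where on the two partners. The sulfur partner is `Fc1c(F)c(F)c(/[CH:5]=[S+:4]/[O-:3])c(F)c1F`. Its C5 carries one hydrogen and a pentafluorophenyl ring and is double-bonded to S4, which holds a formal plus charge, while O3 on S4 holds a formal minus charge. The alkyne partner is `FC(F)(F)[C:1]#[CH:2]`. Its C2 is the terminal carbon with the hydrogen, and its C1 carries the trifluoromethyl group. The atoms that must find partners are C5 and O3 on one side, C1 and C2 on the other.

Two pairings are possible, and each closes a five-membered ring of C5, S4, O3 and the two alkyne carbons. In the substituted carbon at oxygen path, C5-C2 forms and O3-C1 forms: `Fc1c(F)c(F)c(/[CH:5]=[S+:4]/[O-:3])c(F)c1F.FC(F)(F)[C:1]#[CH:2]>>Fc1c(F)c(F)c([C@H:5]2[S:4][O:3][C:1](C(F)(F)F)=[CH:2]2)c(F)c1F`. The trifluoromethyl group then sits on C1 next to O3, in `Fc1c(F)c(F)c([C@@H:5]2[CH:2]=[C:1](C(F)(F)F)[O:3][S:4]2)c(F)c1F`. In the substituted carbon at carbon path, C5-C1 forms and O3-C2 forms: `Fc1c(F)c(F)c(/[CH:5]=[S+:4]/[O-:3])c(F)c1F.FC(F)(F)[C:1]#[CH:2]>>Fc1c(F)c(F)c([C@@H:5]2[S:4][O:3][CH:2]=[C:1]2C(F)(F)F)c(F)c1F`. Here C1, with its trifluoromethyl group, is bonded straight to C5, which carries the aryl ring, in `Fc1c(F)c(F)c([C@@H:5]2[S:4][O:3][CH:2]=[C:1]2C(F)(F)F)c(F)c1F`. The rest of the bookkeeping is shared. C5-S4 drops to a single bond in each drawn ring. The triple bond of the alkyne is a double bond there, the formal charges are gone, and S4 keeps C5 and O3 as neighbours.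

Now the reasoning from the structures alone. The forecaster reasoned that the filled orbital of the sulfur partner would meet the empty orbital of the alkyne. It thought that the filled orbital should have its larger lobe on C5. It reasoned that the empty orbital should be polarised toward C2. Matching the large lobes would pair C5 with C2 and O3 with C1. The forecaster expected the pentafluorophenyl and trifluoromethyl groups to push against each other on the directly bonded C5 and C1. It also thought that the negative oxygen should be slightly drawn to C1. The forecaster expected that the substituted carbon at oxygen path would have the lower barrier by a clear margin.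

What follows is electronic energy at ωB97M-V/def2-TZVP on geometries from B3LYP-D3(BJ)/def2-SVP in the gas phase wherever nothing else is named, with each barrier counted from the separated molecules. On the ordering of the two barriers, the blind forecast that the substituted carbon at oxygen path would have the lower barrier does not hold: the barrier in electronic energy above the separated molecules at ωB97M-V/def2-TZVP//B3LYP-D3(BJ)/def2-SVP in the gas phase on the substituted carbon at carbon path, 16.0 kcal/mol, is lower than that on the substituted carbon at oxygen path, 19.4 kcal/mol. The blind forecast of 3.0 kcal/mol for the gap by which the substituted carbon at oxygen path would lie below the other, both barriers taken in electronic energy above the separated molecules at ωB97M-V/def2-TZVP//B3LYP-D3(BJ)/def2-SVP in the gas phase, came out 6.4 kcal/mol too large.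

Next, the geometry at each saddle point, where the two forming bonds are the ones to look at. By bond order is meant the Wiberg bond order in the IAO basis, at B3LYP-D3(BJ)/def2-SVP. At both saddle points the reacting atoms form a ring of five atoms. One saddle point shows C5-C2 at 2.26 Å and O3-C1 at 2.05 Å at the transition state of the substituted carbon at oxygen path. The other shows C5-C1 at 2.33 Å and O3-C2 at 2.00 Å at the transition state of the substituted carbon at carbon path, and at the transition state of the substituted carbon at carbon path, O3-C2 and C5-C1 are about equally far along. The transition state is early in both paths, and the two paths are about the same in the mean share of their change in bond order that the two forming bonds have made and the synchronicity, all at the transition state.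

Now the two paths side by side. The substituted carbon at carbon path is favoured over the substituted carbon at oxygen path, of the paths computed, and the barrier in electronic energy above the separated molecules at ωB97M-V/def2-TZVP//B3LYP-D3(BJ)/def2-SVP in the gas phase of the substituted carbon at carbon path lies 3.4 kcal/mol below that of the substituted carbon at oxygen path. Turning to the drawn end points, the reaction energy in electronic energy between the separate, relaxed molecules of the two sides at ωB97M-V/def2-TZVP//B3LYP-D3(BJ)/def2-SVP in the gas phase on the substituted carbon at carbon path, -59.5 kcal/mol, is lower than that on the substituted carbon at oxygen path, -55.7 kcal/mol. Worth writing down for the level used for the geometries: the barrier in electronic energy above the separated molecules at B3LYP-D3(BJ)/def2-SVP in the gas phase on the substituted carbon at oxygen path, 10.3 kcal/mol, is higher than that on the substituted carbon at carbon path, 5.3 kcal/mol.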